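`c1[nH]c[cH:8]c1[NH2:6]`

Bonds that change in this step: C8-H8 breaks and N6-H8 forms. That is the whole list, one hydrogen moving from a ring carbon to the amino nitrogen.

Starting structure is `c1[nH]c[cH:8]c1[NH2:6]`, a five-membered ring with one ring nitrogen that carries its own hydrogen, and an amino group N6 on the ring carbon next to C8. H8 sits on C8, so the carbon that gives up the hydrogen and the nitrogen that takes it are separated by just one ring carbon. The drawn result is `C1=[C:8]=C([NH3+:6])[CH-]N1`: N6 now holds three hydrogens and a formal positive charge, C8 has no hydrogen left and is drawn with two cumulated double bonds inside the ring, and a formal negative charge stands on the ring carbon on the other side of the amino-bearing carbon. Neutral molecule in, charge-separated isomer out, same atoms throughout.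

Questions for myself. How high is the saddle point for this shift? How does the product end compare in energy? And how far does the number depend on the level that is named with it?

Convention for these notes: energies are given in electronic energy at B3LYP-D3(BJ)/def2-SVP in the gas phase, unless something else is named, and a barrier is counted from the minimum at the reactant end of the path. The saddle point and both minima were optimised at that level only; everything else below is a single point on those structures.

For the geometry's own level the result is a barrier in electronic energy above the minimum at the reactant end of the path at B3LYP-D3(BJ)/def2-SVP in the gas phase that comes to 82.2 kcal/mol. The product end belongs beside it, with a reaction energy in electronic energy between the minima at the two ends of the path at B3LYP-D3(BJ)/def2-SVP in the gas phase that comes to 78.4 kcal/mol.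

Now the same functional with the dispersion correction taken away. Here I get a barrier in electronic energy above the minimum at the reactant end of the path at B3LYP/def2-SVP//B3LYP-D3(BJ)/def2-SVP in the gas phase that comes to 82.3 kcal/mol. On the correction itself, at B3LYP-D3(BJ)/def2-SVP, in electronic energy, the D3(BJ) dispersion term moves the barrier, counted from the minimum at the reactant end of the path, by 0.1 kcal/mol, which counts as about the same.

Next level in the list, which comes with another basis set. The step has a barrier in electronic energy above the minimum at the reactant end of the path at M06-2X/def2-TZVP//B3LYP-D3(BJ)/def2-SVP in the gas phase that comes to 82.3 kcal/mol. Its product end comes with a reaction energy in electronic energy between the minima at the two ends of the path at M06-2X/def2-TZVP//B3LYP-D3(BJ)/def2-SVP in the gas phase that comes to 76.0 kcal/mol. As a shift, going from B3LYP-D3(BJ)/def2-SVP to M06-2X/def2-TZVP//B3LYP-D3(BJ)/def2-SVP, in electronic energy in the gas phase, moves the barrier, counted from the minimum at the reactant end of the path, by 0.1 kcal/mol, which counts as about the same.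

Final level to note. The single points yield a barrier in electronic energy above the minimum at the reactant end of the path at ωB97M-V/def2-TZVP//B3LYP-D3(BJ)/def2-SVP in the gas phase that comes to 81.5 kcal/mol, and for the two ends a reaction energy in electronic energy between the minima at the two ends of the path at ωB97M-V/def2-TZVP//B3LYP-D3(BJ)/def2-SVP in the gas phase that comes to 75.5 kcal/mol. Against the geometry's own level, going from B3LYP-D3(BJ)/def2-SVP to ωB97M-V/def2-TZVP//B3LYP-D3(BJ)/def2-SVP, in electronic energy in the gas phase, moves the barrier, counted from the minimum at the reactant end of the path, by 0.7 kcal/mol, which counts as about the same.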